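Student: How high is the barrier when the acetyl group of `C=C(C)NN(C)C(C)=O` is handed over to the alkene carbon, and how far have the bonds come at the saddle point?

Let us begin with what the forecaster could see, and what not. It had the drawn reactant, the drawn product `CC(=O)C[C@]1(C)NN1C`, the list of bonds that change, and the name of the method. It had no energy, no distance and no bond order from any calculation.

With labels the step is `C[C:1](=O)[N:6](C)N[C:7](C)=[CH2:9]>>C[C:1](=O)[CH2:9][C@:7]1(C)N[N:6]1C`. In the reactant the acetyl carbon C1 is bonded to N6, which also carries a methyl group and the second nitrogen. That second nitrogen is bonded to C7, and C7 bears a methyl group and a double bond to the methylene carbon C9. In the product C1-C9 is a new bond, N6-C7 is a new bond, and N6-C1 is lost. C7, N6 and the other nitrogen now make a ring of three atoms, with the ketone side chain on C7. The four reacting atoms C1, N6, C7 and C9 form a ring of four atoms at the transition state.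

The forecaster reasoned that the conjugation of N6 with the carbonyl group would have to be given up. It reasoned that the double bond would be consumed, and that a small ring would have to be built. It thought that a four-centre arrangement would give poor orbital overlap. The forecaster concluded that the barrier should be high. It expected the polarisation of the alkene by the neighbouring nitrogen to help C1 approach C9, and it expected C7 to be the natural partner for N6. The forecaster judged that the product would lie above the reactant, so that the transition state should be late. It pictured the ring-closing bond to N6 as advanced, and it guessed that the new carbon-carbon bond would be the longer of the two forming bonds.

Now the geometry of the saddle point. The calculation gives 1.76 Å for C1-C9 and 2.02 Å for N6-C7 and 1.84 Å for N6-C1 at the transition state. For the bond orders a convention is needed: bond orders are Wiberg bond orders in the IAO basis and charges are IAO charges, at B3LYP-D3(BJ)/def2-SVP on the data set's geometries. The calculation gives a bond order of 0.63 for C1-C9 at the transition state, a bond order of 0.31 for N6-C7 and a bond order of 0.55 for N6-C1. The former double bond shows a bond order of 1.20 for C7-C9. On the shares of change: C1-C9 has made 65% of its change in bond order, and N6-C7 has made 32% of its change in bond order. The guess that C1-C9 would be the longer forming bond does not hold: N6-C7 is the longer, and it is less advanced than pictured. N6-C1 has made 54% of its change in bond order. On the average, the three forming and breaking bonds have made 50% of their change in bond order on average. On the two bonds at N6: at the transition state, N6-C7 is less advanced than N6-C1. The calculation also gives a synchronicity of 0.82 at the transition state.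

Next come the energies, and here the convention has to be stated: the level is B3LYP-D3/TZVP in the gas phase and the energies are given in electronic energy, unless something else is named; a barrier is counted from the reactant as the data set optimised it on its own. The RGD1 data set reports no path followed from this saddle point at a DFT level; it assigned the saddle point to this reaction with a trained classifier; the energies, at B3LYP-D3/TZVP, are the set's own, and the bond orders and charges are ours, at B3LYP-D3(BJ)/def2-SVP on the set's geometries. For the forward direction the calculation gives a barrier of 75.1 kcal/mol in electronic energy at B3LYP-D3/TZVP in the gas phase (above the reactant as the data set optimised it on its own). Between the two sides it gives a reaction energy in electronic energy at B3LYP-D3/TZVP in the gas phase (between the molecules of the two sides, each as the data set optimised it on its own) that comes to 23.9 kcal/mol. For the way back it gives a reverse barrier in electronic energy at B3LYP-D3/TZVP in the gas phase (above the product as the data set optimised it on its own) that comes to 51.2 kcal/mol.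

That leaves the verdicts, item by item. On the barrier: the blind forecast of 48.0 kcal/mol for the barrier in electronic energy at B3LYP-D3/TZVP in the gas phase (above the reactant as the data set optimised it on its own) came out 27.1 kcal/mol too low. On the position of the saddle point: the blind forecast that the transition state would be late does not hold: the saddle point is central. On the new carbon-carbon bond: the blind forecast of 2.10 Å for C1-C9 at the transition state came out 0.34 Å too long. On the ring-closing bond: the forecast of 1.90 Å for N6-C7 came out 0.12 Å too short, which counts as a hit.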